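`C/[N:8]=[C:1](\C)[O:2][c:6]1ccccc1Br>>C[N:8]([C:1](C)=[O:2])[c:6]1ccccc1Br`

`CCC(=O)c1cccc[c:6]1[O:2]/[C:1](C)=[N:8]/C>>CCC(=O)c1cccc[c:6]1[N:8](C)[C:1](C)=[O:2]`

The two reactions shown share their class: either one, taken from left to right as drawn, is a Chapman rearrangement.

The bromo member and the propanoyl member share one reacting core: a benzene ring joined at C6 to a chain of O2, C1 and N8. On the left-hand side of each reaction stands an aryl imidate. C1 carries a methyl group, a single bond to O2 and a double bond to N8, and N8 carries a methyl group of its own. On the right-hand side of each stands an amide, with the ring on N8 and C1 as a carbonyl carbon. The bond changes are the same in both reactions: C6-N8 is the new bond, and C6-O2 is lost. O2-C1 rises to a double bond, and C1-N8 drops to a single bond.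

The one group that is changed is the ring substituent: a bromine atom in the bromo member, a propanoyl group in the propanoyl member. The bromine is bonded directly to the ring, and the propanoyl group is bonded through its carbonyl carbon. On both sides of each reaction, this group sits on the ring carbon next to C6. C6 bears O2 on the left-hand side and N8 on the right-hand side, so the group's neighbour is an atom whose bonds change. The ketone carbonyl of the propanoyl group has no bond that changes.

Structures are not part of the comparison: reactants and products are those optimised at B3LYP-D3(BJ)/def2-SVP for both levels; reaction energies are ranked with their signs, the more negative being the lower, and not ranked at 1.0 kcal/mol or less apart; for both members the reaction energy is taken between the reactant and the product, each at its lowest located minimum, right-hand side less left-hand side; neither the kind of energy nor the medium changes: each number is an electronic reaction energy in the gas phase.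

The bromo member has a reaction energy of -21.7 kcal/mol at B3LYP-D3(BJ)/def2-SVP, the propanoyl member one of -19.5 kcal/mol; the two differ by 2.2 kcal/mol, with the bromo member the lower.

At ωB97M-V/def2-TZVP the reaction energy of the bromo member is -19.7 kcal/mol and that of the propanoyl member -18.9 kcal/mol: a difference of 0.8 kcal/mol, too close to call.

On paper, the propanoyl member's reaction forwards and the bromo member's backwards add up to an exchange, whose energy is the propanoyl member's reaction energy less the bromo member's.

As the level changes, the bromo member's reaction energy shifts by +2.0 kcal/mol, the propanoyl member's by +0.6 kcal/mol; that takes the difference from +2.2 kcal/mol to +0.8 kcal/mol: a change of 1.4 kcal/mol.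

Within the class (178 counted pairs from 132 reactions), 0.5 kcal/mol is the median size of a difference's change, 1.3 kcal/mol that of a reaction energy's shift; in eight pairs out of ten the change is 0.9 kcal/mol or less; ranking is possible at B3LYP-D3(BJ)/def2-SVP for 67 pairs: at ωB97M-V/def2-TZVP the ranking comes out the same in 48, opposite in none, too close to call in 19; this pair is one of the pairs counted for the class.

For one more pair from the class, estimate the difference at ωB97M-V/def2-TZVP by the one at B3LYP-D3(BJ)/def2-SVP; eight times out of ten the two lie within 0.9 kcal/mol; of the 67 ranked pairs the ranking survives in 48; one reaction energy alone shifts by 1.3 kcal/mol in the median, at least double the 0.5 kcal/mol of a difference; whether either level is right in itself, these counts do not say.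

Carried over unchanged, this pair's difference would be off by 1.4 kcal/mol, outside the 0.9 kcal/mol allowed; the bromo member lies lower at B3LYP-D3(BJ)/def2-SVP, while at ωB97M-V/def2-TZVP no lower member can be named.

How often such an estimate holds was counted on some computed cases of the class; for further cases it may hold less often.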